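`CC(=O)[N-:4][N+:5](C)=[CH2:6].O=C[CH:9]=[CH2:7]>>CC(=O)[N:4]1[N:5](C)[CH2:6][C@H:9](C=O)[CH2:7]1`

`CC(=O)[N-:4][N+:5](C)=[CH2:6].C[CH:9]=[CH2:7]>>CC(=O)[N:4]1[N:5](C)[CH2:6][C@@H:9](C)[CH2:7]1`

Taken from left to right as drawn, each of the two reactions is a 1,3-dipolar cycloaddition of an azomethine imine to an alkene.

Same in the formyl member and the methyl member, left-hand side: the azomethine imine. N4 carries the acetyl group and a negative formal charge, N5 carries a methyl group and a positive formal charge, and N5 is double-bonded to the methylene end C6. Its partner in each case is an alkene, with C9 double-bonded to the methylene end C7. Same on the right-hand side: one neutral five-membered ring, with the ring atoms in the order N4, N5, C6, C9, C7. Note for later: two bonds form, C6-C9 and N4-C7, and they close that ring. C6-N5 drops to a single bond, and C9-C7 drops to a single bond. The formal charges on N4 and N5 are gone. The one changed group is the group on C9: a formyl group in the formyl member, a methyl group in the methyl member. On the left-hand side it sits directly on the alkene carbon C9. On the right-hand side it sits on the ring carbon C9, which is bonded to C6 and C7, so on both sides it stands on an atom whose bonds change.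

Two reaction energies within 1.0 kcal/mol of each other are too close to call; otherwise the more negative one is named as the lower; the reaction energies compared are electronic ones, for the gas phase; both reaction energies are defined alike: the difference between the separate, relaxed molecules of the two sides, with the left-hand side subtracted; the same structures, those optimised at B3LYP-D3(BJ)/def2-SVP, are used at both levels.

The formyl member's reaction energy at B3LYP-D3(BJ)/def2-SVP amounts to -44.8 kcal/mol, the methyl member's to -47.2 kcal/mol; the methyl member's reaction energy is the lower of the two, by 2.4 kcal/mol.

The formyl member has a reaction energy of -46.8 kcal/mol at ωB97M-V/def2-TZVP, the methyl member one of -49.0 kcal/mol; the difference comes to 2.2 kcal/mol, and the lower value belongs to the methyl member.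

On paper, the methyl member's reaction forwards and the formyl member's backwards add up to an exchange, whose energy is the methyl member's reaction energy less the formyl member's.

Putting ωB97M-V/def2-TZVP in place of B3LYP-D3(BJ)/def2-SVP shifts the formyl member's reaction energy by -2.0 kcal/mol and the methyl member's by -1.8 kcal/mol; with its sign, the difference is -2.4 kcal/mol before and -2.2 kcal/mol after the change, 0.2 kcal/mol apart.

The count for this class covers 288 pairs built from 303 reactions: a pair's difference changes by a median of 0.5 kcal/mol, against 2.0 kcal/mol for a reaction energy alone, both as sizes; in eight pairs out of ten the change is 1.0 kcal/mol or less; a lower member is named at B3LYP-D3(BJ)/def2-SVP in 200 pairs; at ωB97M-V/def2-TZVP that member stays lower in 180, gives way in none, and the call is too close in 20; this pair was itself counted for the class.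

If a further pair from the class is to be judged, take the difference as it stands at B3LYP-D3(BJ)/def2-SVP and use that value at ωB97M-V/def2-TZVP: eight pairs out of ten stay within 1.0 kcal/mol; in 180 of the 200 ranked pairs the lower member stays the same; for a single reaction energy the median shift is 2.0 kcal/mol: at least twice a difference's 0.5 kcal/mol; the counts compare one setting with the other and give no verdict on either level.

The rule, applied to this pair, misses by 0.2 kcal/mol, within the 1.0 kcal/mol allowed; and the methyl member keeps the lower reaction energy from B3LYP-D3(BJ)/def2-SVP to ωB97M-V/def2-TZVP.

How often such an estimate holds was counted on some computed cases of the class; for further cases it may hold less often.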